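A: The forecaster could see the two drawn structures, the list of bonds that change, the method and the medium. No length, no energy and no bond order of the calculation was in view.

B: Then the structures come first. What do they show?

A: The reactant is `C[C:6](/[N:9]=[N:1]\[CH3:8])=[CH:4]\O` and the product is `C[C:6](=[N+:9]=[N-:1])[CH:4](O)[CH3:8]`. In the reactant the methyl carbon C8 is bonded to N1. In the product it is bonded to C4, the carbon that bears the hydroxy group. C8-N1 breaks and C8-C4 forms. The reacting atoms C8, N1, N9, C6 and C4 make a ring of five atoms at the transition state.

B: How did the forecaster reason toward the barrier?

A: The forecaster pictured C8 bound only weakly to N1 and C4 at once. It reasoned that a methyl group has no lone pair and no pi system to support a bridging position. The forecaster thought that the hydroxy group on C4 and the lone pair on nitrogen would ease the cost and would leave it large. The barrier was therefore expected to be costly.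

B: And the lengths, and the position of the transition state?

A: The forecaster reasoned that both partial bonds to C8 should be long, and it expected C8-C4 to be the longer of the two. The forecaster judged that the gain of a carbon-carbon bond and the loss of a carbon-nitrogen bond would roughly balance the other changes. The forecaster concluded that the transition state should be central.

B: Now the calculation. What does the geometry of the saddle point look like?

A: The calculation gives C8-C4 at 2.27 Å and C8-N1 at 2.32 Å at the transition state.

B: What do bond order and charge mean here?

A: A word on that: charges are IAO charges and bond orders are Wiberg bond orders in the IAO basis, at B3LYP-D3(BJ)/def2-SVP on the data set's geometries. The calculation gives C8-C4 with a bond order of 0.39 at the transition state and C8-N1 with a bond order of 0.42. On how far each has come: C8-C4 has made 39% of its change in bond order, and C8-N1 has made 59% of its change in bond order. The methyl carbon carries -0.52 e on C8.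

B: And the mean of the two?

A: For the pair, on average the two forming and breaking bonds stand at 49% of their change in bond order.

B: Before any energy, which convention applies?

A: The convention is this: what follows is electronic energy at B3LYP-D3/TZVP in the gas phase wherever nothing else is named, with each barrier counted from the reactant as the data set optimised it on its own. The saddle point and the energies, at B3LYP-D3/TZVP, come from the RGD1 data set, which assigned the saddle point to this reaction with a trained classifier and reports no path followed from it at a DFT level; ours, on the data set's geometries, are the bond orders and charges, at B3LYP-D3(BJ)/def2-SVP.

B: How high is the climb?

A: The calculation gives a 47.8 kcal/mol barrier in electronic energy at B3LYP-D3/TZVP in the gas phase (above the reactant as the data set optimised it on its own).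

B: And the two sides against each other?

A: The calculation gives a reaction energy of -16.7 kcal/mol in electronic energy at B3LYP-D3/TZVP in the gas phase (between the molecules of the two sides, each as the data set optimised it on its own). For the way back it gives a 64.5 kcal/mol reverse barrier in electronic energy at B3LYP-D3/TZVP in the gas phase (above the product as the data set optimised it on its own). At this level the forward reaction is more downhill than the rough balance that the forecaster expected.

B: Then the verdicts, item by item. The barrier?

A: On the barrier: the blind forecast of 48.0 kcal/mol for the barrier in electronic energy at B3LYP-D3/TZVP in the gas phase (above the reactant as the data set optimised it on its own) came out 0.2 kcal/mol too high, which counts as a hit.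

B: The position of the transition state?

A: On the position: the blind forecast that the transition state would be central holds: this is a central transition state.

B: The forming bond?

A: On C8-C4: the blind forecast of 2.15 Å for C8-C4 at the transition state came out 0.12 Å too short, which counts as a hit.

B: The breaking bond?

A: On C8-N1: the forecast of 2.02 Å for C8-N1 came out 0.30 Å too short.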